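Bonds to make in `C/[N+:3]([CH2-:7])=[CH:4]\C.CO[CH:6]=[CH2:8]>>CO[C@@H:6]1[CH2:7][N:3](C)[C@H:4](C)[CH2:8]1`: C4-C8 and C7-C6, two new carbon-carbon bonds. Alongside them, C4-N3 drops to a single bond, and C8-C6 drops to a single bond.

Now the partners, one at a time. In `C/[N+:3]([CH2-:7])=[CH:4]\C`, N3 carries the positive formal charge and a methyl group. It is double-bonded to C4, which bears a methyl group of its own and a hydrogen, and single-bonded to C7, the methylene carbon drawn with the negative charge. In `CO[CH:6]=[CH2:8]`, C6 holds the methoxy group through its oxygen, and C8 is the bare methylene end of the double bond. The drawing pairs the ends: C4 goes to C8, and C7 goes to C6.

In `CO[C@@H:6]1[CH2:7][N:3](C)[C@H:4](C)[CH2:8]1` the formal charges are gone and a five-membered ring stands, running N3, C4, C8, C6, C7 and back to N3. The methyl groups stay on N3 and C4, the methoxy group stays on C6, and C4 and C6 are drawn as stereocentres. Worth noting for later: C6 is bonded to C7 and C8 in the ring, and N3 is two bonds away from it.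

As drawn, from left to right, this step is a 1,3-dipolar cycloaddition of an azomethine ylide to an alkene.

The calculated transition state is endo, with the methoxy group as the reference, and its reacting atoms form a ring of five atoms.

Two conventions to write down for later. For the energies, unless something else is named, an energy here is an electronic energy at B3LYP-D3(BJ)/def2-SVP in the gas phase and a barrier is counted from the complex of the two partners. For the bonds, the bond orders are of Wiberg's kind, in the IAO basis and the charges are IAO charges.

Now walk the path, with eyes on C4-C8 and C7-C6. In the calculation, 3% of the way along the stretch of the path in which the bonds change, the electronic energy at B3LYP-D3(BJ)/def2-SVP in the gas phase lies 1.0 kcal/mol above the complex of the two partners; C4-C8 measures 2.75 Å (bond order 0.09), C7-C6 measures 2.81 Å (0.10).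

Do C4-C8 and C7-C6 move one after the other, or together? Along the path C4-C8 and C7-C6 change together. The path runs in one stage.

Where on this stretch does the transition state lie? The transition state is reached at 30% of the stretch of the path in which the bonds change.

How high is that saddle point? In the calculation the climb comes out as a barrier of 2.7 kcal/mol in electronic energy above the complex of the two partners at B3LYP-D3(BJ)/def2-SVP in the gas phase. Beside it stands a barrier of 3.9 kcal/mol in electronic energy above the complex of the two partners at ωB97M-V/def2-TZVP//B3LYP-D3(BJ)/def2-SVP in the gas phase.

And what do C4-C8 and C7-C6 look like at that spot? 30% of the way along the stretch of the path in which the bonds change, the electronic energy at B3LYP-D3(BJ)/def2-SVP in the gas phase lies 2.7 kcal/mol above the complex of the two partners; C4-C8 measures 2.45 Å (bond order 0.25), C7-C6 measures 2.51 Å (0.25).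

Which of the two, C4-C8 or C7-C6, has come further there? At the transition state, C4-C8 and C7-C6 are about equally far along.

And how far have the two new bonds come on their way? Early or late is judged here by the bond orders: on average the two forming bonds have come 22% of their way at the transition state (early under 40%, late over 60%), which makes it early; the place on the way, in per cent of the stretch, is a second measure.

At 30% of the stretch of the path in which the bonds change, the path is not yet at its end: the energy there lies 61.8 kcal/mol above the minimum at the product end of the path. For the step as a whole, the calculation gives a reaction energy of -59.1 kcal/mol in electronic energy between the minima at the two ends of the path at B3LYP-D3(BJ)/def2-SVP in the gas phase. On the same geometries the more reliable ωB97M-V/def2-TZVP puts this step's reaction energy about 7 kcal/mol lower than B3LYP-D3(BJ)/def2-SVP does, which would make it about -66 kcal/mol.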